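For `CO[C@@H:7]1[C:9](=O)[CH:5]=[C:1]1c1ccco1>>CO/[CH:7]=[C:1](/c1ccco1)[CH:5]=[C:9]=O`, how high is the barrier, how long is the bond that breaks at the transition state, and where on the path does that transition state stand? The forecaster could see the structures, the bonds that change, the level and the medium, but it could see no number of the calculation. As drawn, from left to right, this step is an electrocyclic ring opening of a cyclobutenone to a vinylketene.

The reactant is built on a four-membered ring that carries a carbonyl group, a methoxy group and a furyl group. C9 is the carbonyl carbon, C7 bears the methoxy group and a hydrogen, C1 bears the furyl group, and C5 bears a hydrogen and shares the ring double bond with C1. C9-C7 breaks, C9-C5 rises to a double bond, C1-C7 rises to a double bond, and C5-C1 drops to a single bond. The product is an open chain with the methoxy group on C7 and the furyl group on C1, and C9 stands as the ketene carbon.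

The forecaster mistakenly reasoned that the methoxy group on C7 would turn outward as the ring opened, though the drawn product has that group turned inward, cis to C5. On that mistaken premise, it expected the lone pair of that group to feed into the breaking bond and the growing pi system. It expected the furyl group on C1 to stabilise the developing diene character at C1 and C7. The forecaster thought the carbonyl at C9 would make the bond beside it the cheaper one to open. The forecaster concluded that these effects would make the barrier lower than that of the unsubstituted ring.

For the geometry, the forecaster pictured a conrotatory motion with the ring already partly twisted at the transition state. It reasoned that C9-C7 would have to stretch before the pi system could take over. The forecaster judged that the help of the methoxy group would keep the transition state from being late, and it reasoned that the stretch of the bond would keep it from being early. It concluded that the transition state would be central.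

The calculation now takes these questions in turn, beginning with the energy. Barriers are counted from the reactant at its lowest located minimum; unless something else is named they are given in electronic energy, in the gas phase, at ωB97M-V/def2-TZVP//B3LYP-D3(BJ)/def2-SVP. The calculation gives a 38.1 kcal/mol barrier in electronic energy above the reactant at its lowest located minimum at ωB97M-V/def2-TZVP//B3LYP-D3(BJ)/def2-SVP in the gas phase. The blind forecast of 23.0 kcal/mol for the barrier in electronic energy above the reactant at its lowest located minimum at ωB97M-V/def2-TZVP//B3LYP-D3(BJ)/def2-SVP in the gas phase came out 15.1 kcal/mol too low. For the balance of the whole step, the two sides stand at a reaction energy in electronic energy between the separate, relaxed molecules of the two sides at ωB97M-V/def2-TZVP//B3LYP-D3(BJ)/def2-SVP in the gas phase that comes to -1.6 kcal/mol.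

The next subject is the saddle point itself, which has a single imaginary frequency of 612i cm-1. The path has a single stage. The optimised structures have C9-C7 at 1.58 Å at the reactant end of the path and C9-C7 at 2.13 Å at the transition state. The forecast of 2.10 Å for C9-C7 came out 0.03 Å too short, which counts as a hit.

What remains is the electronic side of the same structures. By bond order is meant the Wiberg bond order in the IAO basis, by charge the IAO charge, at B3LYP-D3(BJ)/def2-SVP. The carbonyl carbon of the breaking bond comes with a charge of 0.34 e on C9 at the reactant end of the path and a charge of 0.36 e on C9 at the transition state. Its partner on the other end comes with a charge of 0.04 e on C7 at the reactant end of the path and a charge of -0.01 e on C7 at the transition state. The breaking bond itself has a C9-C7 bond order of 0.40, and C9-C7 stands at 57% of its change in bond order. The remaining ring bonds appear with a C9-C5 bond order of 1.36, a C1-C7 bond order of 1.22 and a C5-C1 bond order of 1.30. As for the place of the saddle point on the path, the blind forecast that the transition state would be central holds: the saddle point is central.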